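Exam question: follow the reaction `O=C(C(F)(F)F)[C:8]1=C[CH:5]=[CH:9][CH2:10][CH2:1]1.N#C/[CH:11]=[CH:4]/C#N>>O=C(C(F)(F)F)[c:8]1c[cH:5][cH:9][cH:10][cH:1]1.N#C[CH2:11][CH2:4]C#N` from the reactant end of its path to the product end.

Two bonds have to be made, H10-C11 and H1-C4, and two have to be broken, H10-C10 and C1-H1. Both of the bonds to be broken lie on the six-membered ring of `O=C(C(F)(F)F)[C:8]1=C[CH:5]=[CH:9][CH2:10][CH2:1]1`, where C10 and C1 are neighbouring saturated carbons, each holding two hydrogens, of which H10 on C10 and H1 on C1 are the two that leave. The other ring atoms carry two double bonds, one of them at C8, and C8, which is joined to C1, bears a carbonyl group with a trifluoromethyl group on it. The second molecule is `N#C/[CH:11]=[CH:4]/C#N`: C11 and C4 are joined by a double bond, and each carries one cyano group. H10 goes to C11 and H1 goes to C4. C11-C4 drops to a single bond in `N#C[CH2:11][CH2:4]C#N`. The ring is left as the benzene ring of `O=C(C(F)(F)F)[c:8]1c[cH:5][cH:9][cH:10][cH:1]1`, and C10-C1 gains double-bond character.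

The step drawn here, read from left to right, is a transfer of two hydrogens from a dihydroarene to an alkene, drawn as one step.

For the path, unless something else is named, an energy here is an electronic energy at B3LYP-D3(BJ)/def2-SVP in the gas phase, and a barrier is counted from the complex of the two partners. Likewise, by bond order is meant the Wiberg bond order in the IAO basis, by charge the IAO charge.

The atoms to look at are H10, which moves from C10 to C11, and H1, which moves from C1 to C4. In the calculation, 26% into the stretch of the path in which the bonds change, the electronic energy at B3LYP-D3(BJ)/def2-SVP in the gas phase stands at 24.4 kcal/mol above the complex of the two partners; H10-C11 is 1.75 Å long (bond order 0.11), H1-C4 is 1.74 Å long (0.11), H10-C10 is 1.12 Å long (0.81), C1-H1 is 1.12 Å long (0.81).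

Where does the transition state lie? The transition state comes at 49% of the stretch of the path in which the bonds change, and judged by how far the bond changes have come, the transition state is central. The step faces a barrier in electronic energy above the complex of the two partners at B3LYP-D3(BJ)/def2-SVP in the gas phase that comes to 32.3 kcal/mol. Beside it stands a barrier in electronic energy above the complex of the two partners at ωB97M-V/def2-TZVP//B3LYP-D3(BJ)/def2-SVP in the gas phase that comes to 39.3 kcal/mol.

Do the two new bonds change one after the other, or together? Along the path H10-C11 and H1-C4 change together. And the two bonds that break, H10-C10 and C1-H1? Along the path H10-C10 and C1-H1 change together. Which of the two new bonds has come further at the transition state? H10-C11 and H1-C4 are about equally far along at the transition state. Which of the two breaking bonds has come further there? At the transition state, H10-C10 and C1-H1 are about equally far along. The path has a single stage.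

Now the view returns to the former H10 on C11 and the former H1 on C4. Subsequently, 76% into the stretch of the path in which the bonds change, the electronic energy at B3LYP-D3(BJ)/def2-SVP in the gas phase stands at 3.2 kcal/mol above the complex of the two partners; H10-C11 is 1.11 Å long (bond order 0.80), H1-C4 is 1.11 Å long (0.80), H10-C10 is 1.70 Å long (0.10), C1-H1 is 1.68 Å long (0.11). At 76% of that stretch the path is not yet at its end: the energy there lies 35.6 kcal/mol above the minimum at the product end of the path. The path carries a reaction energy in electronic energy between the minima at the two ends of the path at B3LYP-D3(BJ)/def2-SVP in the gas phase that comes to -32.4 kcal/mol.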